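The bonds at stake are read off the drawing `C[C:3]#[CH:8].COc1ccc([S:2][OH:1])cc1>>COc1ccc([S@@:2]([C:3](C)=[CH2:8])=[O:1])cc1`: C3-S2 and C8-H1 form, and O1-H1 breaks. The step drawn here, read from left to right, is a syn addition of a sulfenic acid to an alkyne over five centres, giving the vinyl sulfoxide. Of the two molecules, partner A is `[CH:8]#[C:3]C`, which bears C3 and C8, and partner B is `COc1ccc([S:2][OH:1])cc1`, which bears O1, S2 and H1.

In the drawn structures, C3 carries the methyl group, and C8 is the alkyne end with its own hydrogen. S2 carries the aromatic ring, whose methoxy group stands para to sulfur, and that ring appears unchanged on both sides of the arrow. On the left, O1 is singly bound to S2 and holds H1; on the right, O1 is drawn double to S2, and the C3-C8 triple bond has become a double bond. C8 holds two hydrogens on the right, one of them the former H1, and S2 sits on C3. H1 thus passes from O1 to C8 in the same step in which sulfur is joined to the alkyne.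

Several questions stand open. How far has each bond come at the transition state? Do the bonds change in one stage or in more? Which partner gives electrons, and what does it cost to bend each partner into shape?

Throughout, bond orders are Wiberg bond orders in the IAO basis and charges are IAO charges, at B3LYP-D3(BJ)/def2-SVP. The saddle point has 1.41 Å for C8-H1 and 2.43 Å for C3-S2 and 1.19 Å for O1-H1 at the transition state. The two ends of the path supply the yardsticks: O1-H1 measuring 0.98 Å at the reactant end of the path, C8-H1 measuring 1.09 Å at the product end of the path and C3-S2 measuring 1.84 Å. In the same structure the three reacting bonds carry a bond order of 0.39 for C8-H1 at the transition state, a bond order of 0.34 for C3-S2 and a bond order of 0.48 for O1-H1. Between the two alkyne carbons stands a bond order of 2.35 for C8-C3. On average the three forming and breaking bonds stand at 41% of their change in bond order, and the transition state is central. At the transition state, O1-H1 and C8-H1 are about equally far along. Along the path the bonds change in one stage, and along the path O1-H1 and C8-H1 change together.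

Which bonds carry the motion across the saddle point? The optimised structure has a single imaginary frequency of 1084i cm-1. Here, of the stretching of the three forming and breaking bonds in the imaginary mode, C8-H1 makes up 51%, and of the stretching of the three forming and breaking bonds in the imaginary mode, O1-H1 makes up 48%. For the remaining bond, of the stretching of the three forming and breaking bonds in the imaginary mode, C3-S2 makes up 1%.

Which way does charge flow between the partners? Partner B has given up 0.10 e of charge at the transition state, and partner A has taken up 0.10 e of charge at the transition state. Sulfur carries a charge of 0.39 e on S2 at the reactant end of the path and a charge of 0.62 e on S2 at the transition state.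

How high is the step? Energies are given in electronic energy at ωB97M-V/def2-TZVP//B3LYP-D3(BJ)/def2-SVP in the gas phase, unless something else is named, and a barrier is counted from the complex of the two partners. The calculation gives a 20.2 kcal/mol barrier at ωB97M-V/def2-TZVP//B3LYP-D3(BJ)/def2-SVP in the gas phase, in electronic energy, above the complex of the two partners.

What does bending each partner into shape cost? The electronic distortion energy of partner A at B3LYP-D3(BJ)/def2-SVP in the gas phase, 17.8 kcal/mol, is smaller than that of partner B, 22.0 kcal/mol. The energy balance of the two partners runs as follows: the 17.8 kcal/mol of electronic energy to distort partner A, the 22.0 kcal/mol of electronic energy to distort partner B and the electronic interaction energy of -33.2 kcal/mol between them add up to the barrier of 6.6 kcal/mol in electronic energy above the separated molecules at B3LYP-D3(BJ)/def2-SVP in the gas phase.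

Where does the step end? The path closes with a reaction energy of -22.5 kcal/mol at ωB97M-V/def2-TZVP//B3LYP-D3(BJ)/def2-SVP in the gas phase, in electronic energy, between the minima at the two ends of the path.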